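The bonds to be made and broken are read from `C[C:7](=[O:8])/[CH:9]=[C:6](/c1ccc(Cl)cc1)[CH3:5]>>C/[C:7]([OH:8])=[CH:9]/[C:6](c1ccc(Cl)cc1)=[CH2:5]`: H5-O8 forms and H5-C5 breaks. The step drawn here, read from left to right, is a [1,5] sigmatropic shift of hydrogen from a methyl group, cis to the carbonyl group, to the oxygen of an enone or enal, giving a dienol. The reactant, `C[C:7](=[O:8])/[CH:9]=[C:6](\[CH3:5])c1ccc(Cl)cc1`, is an enone. Its carbonyl carbon C7 carries O8 and a methyl group and is joined to C9, a vinylic carbon bearing one hydrogen. C6, the other end of the double bond from C9, carries a phenyl ring with chlorine para to the point of attachment, and also the methyl carbon C5, which holds H5. H5 passes from C5 to O8. C5-C6 rises to a double bond and C6-C9 drops to a single bond. C9-C7 rises to a double bond and C7-O8 drops to a single bond. The product, `[CH2:5]=[C:6](/[CH:9]=[C:7](/C)[OH:8])c1ccc(Cl)cc1`, is a dienol: O8 is a hydroxyl oxygen on C7, C5 is a terminal methylene carbon bearing two hydrogens, and C9 links the double bonds C7-C9 and C5-C6. The barriers told here are electronic energies, all at B3LYP-D3(BJ)/def2-SVP; every structure stays as optimised in the gas phase; a solvent model changes the energy alone; the zero of every barrier is the reactant at its lowest located minimum. This step's barrier is 26.1 kcal/mol in the gas phase and 27.5 kcal/mol in a conductor-like polarizable continuum model of acetonitrile; that makes a shift of +1.4 kcal/mol. Taking the 169 counted steps of the class together, the barrier shifts by a median of +1.1 kcal/mol, in eight of ten steps by +0.7 kcal/mol to +1.5 kcal/mol; this step is one of the counted; it lies within that span. Where a further step of this class comes in, to get the barrier in the conductor-like model of acetonitrile, add 1.1 kcal/mol to the one in the gas phase; the margin that goes with the estimate is 0.4 kcal/mol, the span's greatest distance from the median; the margin is as wide as the shift scatters in the class and says nothing of a model's accuracy. With this step's own numbers the rule reads 26.1 kcal/mol plus 1.1 kcal/mol, or 27.2 kcal/mol; the calculation in the conductor-like model of acetonitrile gives 27.5 kcal/mol; the gap, 0.3 kcal/mol, lies inside the margin; without the 1.1 kcal/mol of the rule the gap is 1.4 kcal/mol.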